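What sits on the reacting atoms? In the azide `N#CC[N:5]=[N+:4]=[N-:7]` the nitrogen N5 carries a cyanomethyl group, N4 is the central nitrogen with the formal positive charge, and N7 is the free terminal nitrogen with the formal negative charge. In the alkene `[CH2:9]=[C:8](C)C#N` the carbon C8 bears a methyl group and a cyano group, while C9 is a plain methylene end.

Which bonds must be made? N5-C9 forms and N7-C8 forms, so the product `C[C@@:8]1(C#N)[CH2:9][N:5](CC#N)[N:4]=[N:7]1` is a five-membered ring with the methyl and cyano groups on the carbon next to the nitrogen-nitrogen double bond. In it C9-C8 and N5-N4 each drop to a single bond.

How high should the climb be? The forecaster reasoned that the cyano group makes the alkene electron-poor and that the methylene end would take the more nucleophilic substituted nitrogen. The forecaster thought that the cyanomethyl group would pull down the filled orbitals of the azide and should push the barrier up a little. The methyl group was expected to add to the barrier as well. The forecaster judged that additions of azides to alkenes should be slow by nature and that this one should lie toward the upper part of their usual range.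

What should the ring closure release? The forecaster argued that trading pi bonds for two sigma bonds should release energy, and that the two groups on one carbon would trim the gain.

A convention is needed before any energy: what follows is electronic energy at ωB97M-V/def2-TZVP on geometries from B3LYP-D3(BJ)/def2-SVP in the gas phase wherever nothing else is named, with each barrier counted from the separated molecules. The saddle point, whose reacting atoms form a ring of five, has a barrier in electronic energy above the separated molecules at ωB97M-V/def2-TZVP//B3LYP-D3(BJ)/def2-SVP in the gas phase that comes to 18.6 kcal/mol. On this climb, the blind forecast of 21.0 kcal/mol for the barrier in electronic energy above the separated molecules at ωB97M-V/def2-TZVP//B3LYP-D3(BJ)/def2-SVP in the gas phase was 2.4 kcal/mol too high. The other side of the step lies at a reaction energy in electronic energy between the separate, relaxed molecules of the two sides at ωB97M-V/def2-TZVP//B3LYP-D3(BJ)/def2-SVP in the gas phase that comes to -28.6 kcal/mol. The blind forecast of -22.0 kcal/mol for the reaction energy in electronic energy between the separate, relaxed molecules of the two sides at ωB97M-V/def2-TZVP//B3LYP-D3(BJ)/def2-SVP in the gas phase was 6.6 kcal/mol too high.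

What does the same saddle point cost in the other kinds of energy? For the vibrational ground level, going from electronic energy to electronic energy with zero-point energy at B3LYP-D3(BJ)/def2-SVP in the gas phase raises the barrier, counted from the separated molecules, by 1.1 kcal/mol. With thermal terms, going from electronic energy to enthalpy at B3LYP-D3(BJ)/def2-SVP in the gas phase moves the barrier, counted from the separated molecules, by 0.6 kcal/mol, which counts as about the same. The next kind changes the number again: going from electronic energy to free energy (harmonic, 1 atm) at B3LYP-D3(BJ)/def2-SVP in the gas phase raises the barrier, counted from the separated molecules, by 13.9 kcal/mol, and the result is a barrier in free energy (harmonic, 1 atm) above the separated molecules at ωB97M-V/def2-TZVP//B3LYP-D3(BJ)/def2-SVP in the gas phase that comes to 32.5 kcal/mol.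

How are soft vibrations handled? In the treatment after Grimme each vibration's entropy is placed between that of a harmonic oscillator and that of a free rotor, closer to the rotor the softer the vibration, while zero-point energy and enthalpy stay harmonic. With it the calculation arrives at a barrier in free energy (low modes after Grimme, 1 atm) above the separated molecules at ωB97M-V/def2-TZVP//B3LYP-D3(BJ)/def2-SVP in the gas phase that comes to 33.1 kcal/mol.

What does the standard state do? With the same treatment of low modes the step shows a barrier in free energy (low modes after Grimme, 1 M) above the separated molecules at ωB97M-V/def2-TZVP//B3LYP-D3(BJ)/def2-SVP in the gas phase that comes to 31.2 kcal/mol.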